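Which groups sit on or next to the reacting atoms? The step as drawn is `N#C[C:2]1=[C:5](Oc2ccccc2)[O:10][C:7](=[O:3])[C:6]1=[O:4]>>N#C[C:2]([C:5](Oc1ccccc1)=[O:10])=[C:6]=[O:4].[C-:7]#[O+:3]`.

The step drawn here, read from left to right, is a loss of carbon monoxide from a furan-2,3-dione to an alpha-oxoketene.

What does the reactant carry at these atoms? C2 bears a cyano group and C5 a phenoxy group, and C2-C5 is drawn as a double bond. O10 links C5 to C7. C6 and C7 are neighbouring carbonyl carbons, with O4 on C6 and O3 on C7. The ring holds five atoms: four carbons and one oxygen.

Which bonds break? Two bonds break, O10-C7 and C7-C6. Both belong to C7, and the step separates C7 and O3 from the ring as carbon monoxide. That molecule is drawn with a triple bond between C7 and O3, a formal negative charge on C7 and a formal positive charge on O3.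

What becomes of the atoms at the two open ends? O10-C5 rises to a double bond, and C5 then carries O10 as its carbonyl oxygen beside the phenoxy group, as an ester group. C2-C5 drops to a single bond. C6-C2 rises to a double bond, and C6 then has two double bonds, one to C2 and one to O4, as the ketene unit. C2 is bonded in the product to the cyano carbon, to C5 and to C6. Neither product holds a bond between atoms that were unbonded in the reactant.

The level is B3LYP-D3(BJ)/def2-SVP throughout, and the kind of energy is electronic; no structure was relaxed in a solvent model: each such model acts on the gas-phase geometries as they are; each barrier stands above the reactant at its lowest located minimum. The barrier of this step is 19.0 kcal/mol in the gas phase, 22.3 kcal/mol in a conductor-like polarizable continuum model of acetonitrile: the change of medium shifts the barrier by +3.3 kcal/mol. Taking the 368 counted steps of the class together, the median of the shifts is +3.1 kcal/mol, and +1.8 kcal/mol to +3.7 kcal/mol is the span of eight in ten; this step, itself counted, lies within that span. If a further step of this class is in question, the estimate of the barrier in the conductor-like model of acetonitrile is the value in the gas phase plus 3.1 kcal/mol, plus or minus 1.3 kcal/mol (so far does the span reach from its median); the margin takes up the spread of the shift: how near a continuum model comes to a real solvent is another matter. Worked through for this step, 19.0 kcal/mol plus 3.1 kcal/mol equals 22.1 kcal/mol; in the conductor-like model of acetonitrile the calculation finds 22.3 kcal/mol; the two lie 0.2 kcal/mol apart, inside the margin; with nothing added the gap would be 3.3 kcal/mol.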